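In `[c:1]1(c(cc(cn1)-c1ccc(cc1)-c1ccccc1)C#N)[O-:5].C=C[CH2:4][Br:7]>>[CH2:4](C=C)[O:5][c:1]1c(C#N)cc(-c2ccc(cc2)-c2ccccc2)cn1.[Br-:7]` the bond O5-C4 has to form and the bond C4-Br7 has to break. In kind, the step is a displacement of halide from an alkyl halide by an aryloxide. In the substrate O5 carries the formal negative charge and is bonded to C1 of the ring that bears the cyano group; in the allyl bromide C4 is the methylene carbon that holds Br7. In the products O5 bears the allyl group and Br7 is a bromide ion.

What has to be known before anyone speaks of the barrier of this step? How high does the saddle point stand, in which kind of energy, and above which zero? Does one number answer all of that?

A number needs its terms: barriers start from the separate molecules, in gas-phase electronic energy, unless noted. The neural network potential OrbMol v2 provided both energies and geometries. For this step the computation returns a barrier of 4.4 kcal/mol, in electronic energy, above the separated molecules. The path was traced from a single starting conformer.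

Is that the whole answer? Bare electronic energy is one kind of energy among several, and a sceptic asks what the next kind on hand says. The treatment of low modes after Grimme gives each vibration an entropy between that of a harmonic oscillator and that of a free rotor, closer to the rotor the softer the vibration, while zero-point energy and enthalpy stay harmonic. The same saddle point shows a barrier of 17.9 kcal/mol, in free energy (1 atm, 298 K, low modes treated after Grimme), above the separate molecules. The barrier counted from the separate molecules climbs by 13.5 kcal/mol once free energy takes the place of electronic energy.

One question remains open: from where is the count made? Two partners offer two zeros, the molecules apart and the pair that they form. Asked of the pair, the saddle point shows a barrier of 15.0 kcal/mol, in electronic energy, above the complex of both partners. The electronic barrier is 10.6 kcal/mol higher from the two partners' complex than from the separated molecules. And the free-energy count for that pair? That count comes to a barrier of 16.1 kcal/mol, in free energy, above the two partners' complex. The potential approximates ωB97M-V in def2-TZVPD.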